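Six atoms make up the ring in which the bonds change, and the reaction as drawn shows where each of them comes from: `C/[CH:2]=[CH:7]/[CH:3]=[CH2:9].COC(=O)C[CH:6]=[O:1]>>COC(=O)C[C@H:6]1[CH2:9][CH:3]=[CH:7][C@H:2](C)[O:1]1`.

The step drawn here, read from left to right, is a hetero-Diels-Alder reaction of a diene with a heterodienophile.

Four of the six atoms, C9, C3, C7 and C2, belong to the diene. The other two, C6 and O1, are the carbon and the oxygen of the carbonyl group. Two bonds form, C9-C6 and C2-O1. C3-C7 rises to a double bond. C9-C3 drops to a single bond, C7-C2 drops to a single bond, and C6-O1 drops to a single bond. The methyl group stays on C2, and the chain with the ester group stays on C6, both outside the ring.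

How high is the barrier of this step? From which point on the path is it counted? What becomes of the number when the geometries stay and the energy is taken at another level?

A height needs a convention: the level is ωB97M-V/def2-TZVP//B3LYP-D3(BJ)/def2-SVP in the gas phase, the energies are given in electronic energy and a barrier is counted from the separated molecules, unless something else is named. For the step drawn above, the calculation gives a 20.6 kcal/mol barrier above the separated molecules, in electronic energy at ωB97M-V/def2-TZVP//B3LYP-D3(BJ)/def2-SVP in the gas phase.

The separated molecules are one possible zero. The complex that the two partners form at the reactant end of the path is another. That second zero brings a 22.0 kcal/mol barrier above the complex of the two partners, in electronic energy at ωB97M-V/def2-TZVP//B3LYP-D3(BJ)/def2-SVP in the gas phase.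

How far apart do the two zeros lie at the level of the geometries themselves? Counted from the complex of the two partners the barrier in electronic energy at B3LYP-D3(BJ)/def2-SVP in the gas phase is 4.2 kcal/mol higher than counted from the separated molecules. The depth of the complex is no sharp number here: in a double-zeta basis close partners borrow each other's basis functions, and that lowers both the complex and the transition state by a few kcal/mol against the separated molecules.

Now the zero stays with the separated molecules, and the question moves to the level. What does each one give for the same three structures? With the saddle point and the minima on both sides kept as optimised at B3LYP-D3(BJ)/def2-SVP, the barrier in electronic energy above the separated molecules in the gas phase comes to 14.2 kcal/mol at B3LYP-D3(BJ)/def2-SVP, 19.7 kcal/mol at M06-2X/6-311+G(d,p), 16.5 kcal/mol at PBE0-D3(BJ)/def2-TZVP and 20.6 kcal/mol at ωB97M-V/def2-TZVP.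

Two of these levels can be set against the level of the geometries, one at a time. In the one case, set against B3LYP-D3(BJ)/def2-SVP, M06-2X/6-311+G(d,p)//B3LYP-D3(BJ)/def2-SVP raises the barrier, counted from the separated molecules, by 5.5 kcal/mol; both barriers are in electronic energy in the gas phase. In the other, set against B3LYP-D3(BJ)/def2-SVP, PBE0-D3(BJ)/def2-TZVP//B3LYP-D3(BJ)/def2-SVP raises the barrier, counted from the separated molecules, by 2.3 kcal/mol; both barriers are in electronic energy in the gas phase.

Last comes the medium around the molecules. What becomes of the barrier inside a continuum? Two solvents are on hand, each in two models, and the less involved comparison begins with the one of them. The barrier, counted from the separated molecules, rises by 1.3 kcal/mol on the way from the gas phase into a conductor-like polarizable continuum model of toluene, at B3LYP-D3(BJ)/def2-SVP, in electronic energy, and the barrier, counted from the separated molecules, rises by 1.6 kcal/mol on the way from the gas phase into the SMD (solvation model based on density) continuum model of toluene, at B3LYP-D3(BJ)/def2-SVP, in electronic energy.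

The second solvent comes next. The barrier, counted from the separated molecules, rises by 2.2 kcal/mol on the way from the gas phase into a conductor-like polarizable continuum model of acetonitrile, at B3LYP-D3(BJ)/def2-SVP, in electronic energy, and the barrier, counted from the separated molecules, rises by 2.4 kcal/mol on the way from the gas phase into the SMD (solvation model based on density) continuum model of acetonitrile, at B3LYP-D3(BJ)/def2-SVP, in electronic energy.

Where does the step lead, once both new bonds stand in the ring of the product?

The path has a reaction energy that comes to -24.1 kcal/mol between the minima at the two ends of the path, in electronic energy at B3LYP-D3(BJ)/def2-SVP in the gas phase.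

The step has a reaction energy that comes to -27.1 kcal/mol between the minima at the two ends of the path, in electronic energy at ωB97M-V/def2-TZVP//B3LYP-D3(BJ)/def2-SVP in the gas phase.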